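Question: what changes at the named atoms of `C[N+:8](C)([CH2:3][CH3:9])[CH-:2][c:4]1ccncc1>>[CH2:9]=[CH2:3].C[N:8](C)[CH2:2][c:4]1ccncc1`, and how far apart do the step's two reaction energies lie?

The reactant `[CH3:9][CH2:3][N+:8](C)(C)[CH-:2][c:4]1ccncc1` is one overall neutral molecule with a positive formal charge on N8 and a negative formal charge on C2. C2 stands next to N8 and bears the pyridine ring through C4. N8 carries two methyl groups and an ethyl group, whose methylene carbon is C3 and whose methyl carbon is C9, the carbon that holds H9.

The step drawn here, read from left to right, is an alpha',beta elimination of a free ammonium ylide over five centres, the ylide carbon taking the beta hydrogen, giving an alkene and a tertiary amine.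

The five centres are C2, N8, C3, C9 and H9, bonded in that sequence in the reactant. The product side holds two molecules: ethene, `[CH2:9]=[CH2:3]`, made up of C3 and C9, and the tertiary amine `C[N:8](C)[CH2:2][c:4]1ccncc1`, which contains N8, C2 and the pyridine ring. Two bonds break: C3-N8, which parts the ethyl group from the nitrogen, and H9-C9, which takes H9 off the methyl carbon. One bond is new: H9-C2. C9-C3 rises to a double bond. C2 bears one hydrogen in the reactant and two in the amine, the former H9 being the second. Neither N8 nor C2 has a formal charge on the product side, and both products are neutral.

Both reaction energies are taken between the separate, relaxed molecules of the two sides, the reactant side's energy being taken off the product side's; everything here is at B3LYP-D3(BJ)/def2-SVP in the gas phase, the geometries and harmonic frequencies too; throughout this class one molecule becomes two; each species counts as an ideal gas at 1 atm, 298.15 K. In electronic energy the reaction energy is -21.6 kcal/mol, in free energy -36.6 kcal/mol: this step's correction comes to -15.0 kcal/mol. The entropy term alone comes to -12.2 kcal/mol: two molecules move and turn freely where one did, and what was vibration is now free motion; the rest of the correction, -2.8 kcal/mol, is zero-point energy and thermal enthalpy. Across all classes, over 8,144 computed steps in which one molecule becomes two (none larger than 24 non-hydrogen atoms), the middle one of the corrections is -15.1 kcal/mol; four in five stay between -17.1 kcal/mol and -13.3 kcal/mol; where no class is known, take 15.1 kcal/mol off the electronic reaction energy and keep a margin of 2.0 kcal/mol. That margin comes from the steps counted, most of which lose a small molecule, and does not hold for every class: many steps that split a molecule take off about 18 kcal/mol. Set apart as this class, 34 counted steps show a median correction of -14.8 kcal/mol, with -15.4 kcal/mol to -14.6 kcal/mol for four in five; this step's own correction lies inside that range. The class's rule gives a further step's reaction energy in free energy as its electronic reaction energy less 14.8 kcal/mol, give or take 0.6 kcal/mol (how far that range reaches from its median); such a margin covers the correction alone and says nothing of how accurate either reaction energy is. The coarser rule, worked on this step, gives -36.7 kcal/mol where the calculation has -36.6 kcal/mol: 0.1 kcal/mol apart, inside the coarser rule's margin of 2.0 kcal/mol. By the class's median, -21.6 kcal/mol less 14.8 kcal/mol, the estimate for this step is -36.4 kcal/mol: a gap of 0.2 kcal/mol to the computed -36.6 kcal/mol, inside the class's margin of 0.6 kcal/mol; the nearer estimate is the coarser one.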